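What sits on the reacting atoms? The ketene `C[C:4](C)=[C:6]=O` has two methyl groups on C4, and C6, its central carbon, is doubly bonded to C4 on one side and to the oxygen on the other. The alkyne `c1coc([C:8]#[CH:2])c1` has one hydrogen on its terminal carbon C2, while C8 bears the furan ring, joined through the ring carbon next to the ring oxygen. No formal charge stands on either molecule.

Which atoms join? The whole step is drawn as `C[C:4](C)=[C:6]=O.c1coc([C:8]#[CH:2])c1>>C[C:4]1(C)[C:6](=O)[C:8](c2ccco2)=[CH:2]1`. Two bonds form. C4-C2 is the new bond from the carbon with the two methyl groups to the alkyne end that bears the hydrogen. C6-C8 is the new bond from the central ketene carbon to the alkyne carbon that bears the furan ring. No atom leaves, so the product holds every atom of both starting molecules.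

What becomes of the old multiple bonds? C4-C6 drops to a single bond, and the carbon-oxygen bond at C6 stays double, so C6 is a ketone carbon in the product. C8-C2 drops from a triple to a double bond, and each of its two carbons keeps its substituent: the furan ring on C8, the hydrogen on C2.

What ring comes out? The product `C[C:4]1(C)[CH:2]=[C:8](c2ccco2)[C:6]1=O` holds a four-membered ring of carbon atoms, a cyclobutenone, with the five-membered furan ring attached to it as a substituent. Going round that ring, C4 bears the two methyl groups, C6 the ketone oxygen, C8 the furan ring and C2 the hydrogen, and the one double bond of the ring lies between C8 and C2. None of the bonds of the furan ring changes.

Energies are electronic, at B3LYP-D3(BJ)/def2-SVP; the barrier is counted from the complex of the two partners; each number in a solvent rests on single points at the gas-phase geometries and is set against the gas phase; 0.5 kcal/mol or less counts as about the same. The calculation gives the step a barrier of 29.2 kcal/mol in the gas phase. In the conductor-like model acetonitrile lowers the barrier by 2.3 kcal/mol and toluene lowers it by 1.2 kcal/mol. In SMD acetonitrile lowers the barrier by 2.1 kcal/mol and toluene lowers it by 1.4 kcal/mol. For each solvent the two continuum models, the conductor-like one and SMD, give barriers within 0.5 kcal/mol of each other.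

The charges are IAO charges. The labelled atoms are the two ketene carbons C4 and C6 and the two alkyne carbons C8 and C2, and at them C4-C2 and C6-C8 form, C4-C6 drops to a single bond and C8-C2 drops to a double bond. Signs aside, the labelled atoms bear 0.30 e less charge at the transition state than at the reactant end of the path. Take 100 steps computed alike whose labelled atoms bear over 0.10 e less charge, signs aside, at the transition state: acetonitrile in the conductor-like model lowers the barrier in 31 of them, leaves it about the same in 35 and raises it in 34; this step is among the 31 with the lower barrier; in SMD acetonitrile lowers this step's barrier.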